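`Cl[C:1]#[N+:4][N-:2]c1ccccc1.COC(OC)[C:5]#[CH:3]>>COC(OC)[c:5]1[c:1](Cl)[n:4][n:2](-c2ccccc2)[cH:3]1`

`Cl[C:1]#[N+:4][N-:2]c1ccccc1.Brc1ccc([C:5]#[CH:3])cc1>>Cl[c:1]1[n:4][n:2](-c2ccccc2)[cH:3][c:5]1-c1ccc(Br)cc1`

As drawn, from left to right, either reaction is a 1,3-dipolar cycloaddition of a nitrile imine to an alkyne.

One change between the two drawings: the alkyne of the dimethoxymethyl member carries a dimethoxymethyl group on C5, and the alkyne of the 4-bromophenyl member carries a 4-bromophenyl group on the same atom. Everything else is shared. The nitrile imine is the same molecule in both: a chain of C1, N4 and N2, with a chlorine on C1, a triple bond from C1 to N4, a single bond from N4 to N2, and a phenyl ring on N2. Formal charges: plus on N4, minus on N2. Each alkyne is terminal: C5 is triple-bonded to C3, and C3 carries a hydrogen. In the dimethoxymethyl group, the carbon attached to C5 holds two methoxy groups and one hydrogen. In the 4-bromophenyl group, a ring carbon is attached to C5, and the bromine stands on the ring carbon opposite it. Bonds, the same for both: two bonds form, C1-C5 and N2-C3, and as drawn none breaks. The changed group sits directly on a reacting atom, C5, which takes one of the new bonds. Each product is a ring of five atoms, running C5, C1, N4, N2, C3, with chlorine on C1, phenyl on N2, hydrogen on C3, and the changed group on C5.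

The numbers compared are electronic energies in the gas phase; the zero of both barriers is the separated molecules; gaps of 1.0 kcal/mol or less are left uncalled; both levels are asked on one set of geometries, optimised at B3LYP-D3(BJ)/def2-SVP.

At M06-2X/def2-TZVP, the dimethoxymethyl member has a barrier of 5.0 kcal/mol and the 4-bromophenyl member one of 7.4 kcal/mol: the two lie 2.4 kcal/mol apart, and the dimethoxymethyl member has the lower barrier.

The dimethoxymethyl member comes to a barrier of 3.6 kcal/mol at ωB97M-V/def2-TZVP, the 4-bromophenyl member to one of 5.4 kcal/mol; the gap is 1.8 kcal/mol, and the lower barrier is the dimethoxymethyl member's.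

The dimethoxymethyl member's barrier moves by -1.4 kcal/mol from M06-2X/def2-TZVP to ωB97M-V/def2-TZVP, the 4-bromophenyl member's by -2.0 kcal/mol; the gap between the two, counted as the 4-bromophenyl member's barrier less the dimethoxymethyl member's, changes from +2.4 kcal/mol to +1.8 kcal/mol, by 0.6 kcal/mol.

Over 97 counted pairs, made of 120 reactions of this class, the median size of a barrier's move is 1.6 kcal/mol, that of a gap's move 0.2 kcal/mol; 0.6 kcal/mol or less holds for eight of ten gaps; of the 60 pairs whose gap is called at M06-2X/def2-TZVP, the order is kept at ωB97M-V/def2-TZVP by 56, turned round by none and too close to call for 4; this pair is one of those counted.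

As for a further pair of this class, what the gap is at M06-2X/def2-TZVP serves as the estimate at ωB97M-V/def2-TZVP, and 0.6 kcal/mol is what eight of ten keep within; against a gap's 0.2 kcal/mol, a barrier's own median move is 1.6 kcal/mol: twice as much or more; none of these numbers says how accurate either level is.

This pair's own move of the gap, 0.6 kcal/mol, lies within the 0.6 kcal/mol of eight in ten; the dimethoxymethyl member has the lower barrier at M06-2X/def2-TZVP and at ωB97M-V/def2-TZVP alike: the order holds.

How often such an estimate holds was counted on some computed cases of the class; for further cases it may hold less often.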